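A: Both paths start from the same ring structure, and the fork lies in the alkene that comes out of it. The E-alkene path as drawn is `C[C@@H:4]1[C:7](=O)[CH:3]=[C:8]1c1ccc(C#N)cc1>>C/[CH:4]=[C:8](/c1ccc(C#N)cc1)[CH:3]=[C:7]=O`. The Z-alkene path as drawn is `C[C@H:4]1[C:7](=O)[CH:3]=[C:8]1c1ccc(C#N)cc1>>C/[CH:4]=[C:8](\c1ccc(C#N)cc1)[CH:3]=[C:7]=O`.

B: Read the ring off for me. Which atoms carry what?

A: It is a four-membered ring of C3, C4, C7 and C8. C7 bears the carbonyl oxygen and is joined to C3 and C4. C3 carries a hydrogen and is double-bonded to C8. C8 bears the para-substituted aryl ring with its cyano group. C4 carries a hydrogen and the methyl group. C4 is the one stereocentre, drawn in opposite senses in the two reactions. The two drawn reactants are mirror images, and either enantiomer can take either path.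

B: And what has to give way to open that ring?

A: C7-C4 breaks, on both paths. C3-C8 drops to a single bond. C8-C4 rises to a double bond. C7-C3 rises to a double bond as well, so C7 ends up double-bonded to both C3 and its oxygen, at the end of an open chain.

B: Then the two paths share their bond changes. By what do we tell them apart?

A: By the arrangement about C8-C4 in the product. C4 keeps its methyl group, and C8 keeps the aryl ring and C3. One path gives the E-alkene, the other the Z-alkene.

B: Two questions stand open, then. How high is the barrier on each path, and what can we say of the two transition states?

A: For the energies, barriers are counted from the reactant at its lowest located minimum; unless something else is named they are given in electronic energy, in the gas phase, at ωB97M-V/def2-TZVP//B3LYP-D3(BJ)/def2-SVP. In the calculation, going from the E-alkene path to the Z-alkene path lowers the barrier in electronic energy above the reactant at its lowest located minimum at ωB97M-V/def2-TZVP//B3LYP-D3(BJ)/def2-SVP in the gas phase by 3.5 kcal/mol, from 31.2 kcal/mol to 27.7 kcal/mol.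

B: And the verdict on the pair?

A: With that gap, the Z-alkene path is favoured over the E-alkene path, of the paths computed.

B: Now the transition states. On what terms do we set them side by side?

A: For that comparison, charges are IAO charges and bond orders are Wiberg bond orders in the IAO basis, at B3LYP-D3(BJ)/def2-SVP. Placed along the path, the transition state is central in both paths.

B: How far has the breaking bond come on each path, and what charge do its two ends carry?

A: Side by side, the two paths are about the same in the share of its change in bond order that C7-C4 has made, the charge on C7 and the charge on C4, all at the transition state.

B: What about the energy between the two ends of each path?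

A: As computed, the reaction energy in electronic energy between the reactant and the product, each at its lowest located minimum at ωB97M-V/def2-TZVP//B3LYP-D3(BJ)/def2-SVP in the gas phase on the E-alkene path, 0.5 kcal/mol, and that on the Z-alkene path, 0.9 kcal/mol, are about the same.

B: One more reading: what do the barriers come to at the level of the geometries?

A: In the calculation, the barrier in electronic energy above the reactant at its lowest located minimum at B3LYP-D3(BJ)/def2-SVP in the gas phase on the E-alkene path, 28.3 kcal/mol, is higher than that on the Z-alkene path, 24.9 kcal/mol.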